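In `Fc1cccc([C:2]#[N+:5][O-:1])c1.N#C[C:7]#[C:4]C#N>>N#C[c:7]1[c:2](-c2cccc(F)c2)[n:5][o:1][c:4]1C#N`, the bonds that have to be made are C2-C7 and O1-C4, and the drawing breaks none. The step drawn here, read from left to right, is a 1,3-dipolar cycloaddition of a nitrile oxide to an alkyne. The nitrile oxide `[O-:1][N+:5]#[C:2]c1cccc(F)c1` is drawn as a chain of three atoms: C2 is triple-bonded to N5, N5 carries the formal positive charge, and O1, bonded to N5, carries the formal negative charge. Outside that chain, C2 bears a phenyl ring whose fluorine stands meta to the point of attachment. The alkyne `N#C[C:7]#[C:4]C#N` has its triple bond between C7 and C4, and each of these two carbons bears one cyano group and no hydrogen. The two ends of this alkyne are alike as drawn, so the opposite pairing of the ends leads to the same product. In the product `N#C[c:4]1[o:1][n:5][c:2](-c2cccc(F)c2)[c:7]1C#N`, an isoxazole, a five-membered ring runs from O1 through N5, C2 and C7 to C4 and closes back on O1. C2-N5 is a triple bond in the nitrile oxide and a double bond in the ring. C7-C4 is a triple bond in the alkyne and a double bond in the ring. The formal charges on N5 and O1 have no counterpart in the drawn product, which is neutral at every atom. A barrier is counted from the separated molecules; all barriers rest on electronic energies from B3LYP-D3(BJ)/def2-SVP; every structure stays as optimised in the gas phase; a solvent model changes the energy alone. The barrier of this step is 8.4 kcal/mol in the gas phase, 8.5 kcal/mol in a conductor-like polarizable continuum model of toluene; the shift with the change of medium is +0.1 kcal/mol. In the class as counted, 285 steps, the median shift of the barrier is +1.1 kcal/mol; eight of ten lie between +0.6 kcal/mol and +1.6 kcal/mol; this step belongs to those counted and lies below that span. Where a further step of this class comes in, the barrier in the conductor-like model of toluene is estimated as the one in the gas phase plus 1.1 kcal/mol, the margin being 0.5 kcal/mol, the span's greatest distance from the median; the margin takes up the spread of the shift: how near a continuum model comes to a real solvent is another matter. Carried out on this step, the rule gives 8.4 kcal/mol plus 1.1 kcal/mol, that is 9.5 kcal/mol, and the calculation in the conductor-like model of toluene has 8.5 kcal/mol; the two lie 1.0 kcal/mol apart, outside the margin; had nothing been added, only 0.1 kcal/mol would lie between the two: this step is served better without the rule.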